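Note to self, on this silicon shift. Start from the drawing: `COC(OC)[C@@H:7]([C:8](C)=[O:9])[SiH:2](C)C`. C7 carries four different groups: one hydrogen, a dimethoxymethyl group, the dimethylsilyl silicon Si2 and the carbonyl carbon C8. Si2 holds two methyl groups and one hydrogen. C8 holds a methyl group and is double-bonded to O9. Walk along the chain and the atoms come as Si2, C7, C8, O9. Silicon and oxygen sit at the two ends of that four-atom chain, with no bond between them yet.

Now the fork. The same ketone can go two ways, and the list of changing bonds is identical for both. One path gives the E-alkene: `COC(OC)[C@@H:7]([C:8](C)=[O:9])[SiH:2](C)C>>COC(OC)/[CH:7]=[C:8](\C)[O:9][SiH:2](C)C`. The other gives the Z-alkene: `COC(OC)[C@@H:7]([C:8](C)=[O:9])[SiH:2](C)C>>COC(OC)/[CH:7]=[C:8](/C)[O:9][SiH:2](C)C`. Read across either arrow: Si2-O9 forms, Si2-C7 breaks, C7-C8 rises to a double bond and C8-O9 drops to a single bond, all in the same step. Each product keeps the hydrogen and the dimethoxymethyl group on C7 and the methyl group on C8, with Si2 now sitting on O9. The two paths share every changing bond, so they go by name alone, E-alkene path and Z-alkene path. What separates the two drawings is the arrangement about C7-C8.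

Next, what a forecaster expected from these structures. The forecaster reasoned that polar effects would cancel between the two paths, so the contact along the forming double bond should decide. On the E-alkene path the dimethoxymethyl group would stand beside the methyl group on C8; on the Z-alkene path it would stand beside O9. The forecaster judged that O9 would need less room than a methyl group. The forecaster expected that the Z-alkene path would have the lower barrier; it thought that these groups would be too small to open a wide gap.

What follows is electronic energy at ωB97M-V/def2-TZVP on geometries from B3LYP-D3(BJ)/def2-SVP in the gas phase wherever nothing else is named, with each barrier counted from the reactant at its lowest located minimum. As to the order of the two barriers, the blind forecast that the Z-alkene path would have the lower barrier does not hold: the barrier in electronic energy above the reactant at its lowest located minimum at ωB97M-V/def2-TZVP//B3LYP-D3(BJ)/def2-SVP in the gas phase on the E-alkene path, 30.3 kcal/mol, is lower than that on the Z-alkene path, 31.6 kcal/mol. The blind forecast of 1.5 kcal/mol for the gap by which the Z-alkene path would lie below the other, both barriers taken in electronic energy above the reactant at its lowest located minimum at ωB97M-V/def2-TZVP//B3LYP-D3(BJ)/def2-SVP in the gas phase, came out 2.8 kcal/mol too large.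

Now the transition states, path by path. By bond order is meant the Wiberg bond order in the IAO basis, at B3LYP-D3(BJ)/def2-SVP. Take the E-alkene path. In the calculation it has lengths of 1.96 Å for Si2-O9 and 2.27 Å for Si2-C7 at the E-alkene transition state. The Z-alkene path comes to lengths of 1.97 Å for Si2-O9 and 2.30 Å for Si2-C7 at the Z-alkene transition state. At the Z-alkene transition state, Si2-C7 and Si2-O9 are about equally far along. On the position along each path, the transition state is central in both paths.

Back to the barriers. The barrier in electronic energy above the reactant at its lowest located minimum at ωB97M-V/def2-TZVP//B3LYP-D3(BJ)/def2-SVP in the gas phase of the E-alkene path lies 1.3 kcal/mol below that of the Z-alkene path. Verdict for these notes: the E-alkene path is favoured over the Z-alkene path, of the paths computed.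

What sets the two transition states apart? Setting them side by side, the two paths are about the same in the Si2-O9 distance, the mean share of their change in bond order that the two forming and breaking bonds have made and the synchronicity, all at the transition state. Then the step as a whole, from reactant to product. The reaction energy in electronic energy between the separate, relaxed molecules of the two sides at ωB97M-V/def2-TZVP//B3LYP-D3(BJ)/def2-SVP in the gas phase on the Z-alkene path, -7.9 kcal/mol, is lower than that on the E-alkene path, -6.0 kcal/mol. For comparison, the barrier in electronic energy above the reactant at its lowest located minimum at B3LYP-D3(BJ)/def2-SVP in the gas phase on the E-alkene path, 33.3 kcal/mol, is lower than that on the Z-alkene path, 34.7 kcal/mol.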